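`c1ccc([C:2]2=[N:3][C@@H:6](c3cccnc3)[CH2:1]2)cc1`

A: A phenyl ring is bonded to C2, and a second six-membered ring, this one with a nitrogen in it and joined through the carbon beta to that nitrogen, is bonded to C6, which also carries one hydrogen: `c1ccc([C:2]2=[N:3][C@@H:6](c3cccnc3)[CH2:1]2)cc1>>c1ccc([C:2](/[N:3]=[CH:6]/c2cccnc2)=[CH2:1])cc1`.

B: What links those two carbons?

A: Two bridges. One is C1, a methylene with two hydrogens and no other group. The other is N3, which bears neither hydrogen nor substituent.

B: What ring does the reactant hold, then?

A: A four-membered ring with one nitrogen in it. It runs C2, N3, C6, C1 and back to C2, and its one double bond lies between C2 and N3.

B: And on the right of the arrow?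

A: An open chain. C1 and C6 share no bond there, so C1-C6 breaks and the ring opens.

B: Does anything else change at those atoms?

A: Yes. C1-C2 rises to a double bond, N3-C6 rises to a double bond, and C2-N3 drops to a single bond.

B: Read the chain out for me, from the methylene end.

A: C1 is double-bonded to C2, which keeps its phenyl ring. A single bond joins C2 to N3. N3 is double-bonded to C6, which keeps its nitrogen-bearing six-membered ring and its hydrogen.

B: So no hydrogen moves?

A: None. C1 keeps two and C6 keeps one. No new link forms between atoms that were unbonded, so four bonds change: one breaks, and three change order.

B: And the stereocentre?

A: C6 is the stereocentre of the reactant as drawn. In the product it is a carbon of a double bond, and the drawing fixes the geometry of that bond.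

B: How high is the barrier to opening this ring?

A: Energies are electronic, at B3LYP-D3(BJ)/def2-SVP; the barrier is counted from the minimum at the reactant end of the path; each number in a solvent rests on single points at the gas-phase geometries and is set against the gas phase; 0.5 kcal/mol or less counts as about the same. For the ring opening the calculation gives a barrier of 27.3 kcal/mol in the gas phase.

B: The conductor-like model raises the barrier by 0.6 kcal/mol in acetonitrile and raises it by 0.3 kcal/mol in toluene: the second counts as about the same as in the gas phase.

A: SMD raises the barrier by 1.3 kcal/mol in acetonitrile and raises it by 0.9 kcal/mol in toluene.

B: Between the conductor-like model and SMD the barrier differs most for acetonitrile: by 0.7 kcal/mol, SMD's being the higher.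

A: By charge is meant the IAO charge.

B: The labelled atoms are C1, the methylene carbon, C2, the carbon bearing the phenyl ring, N3, the nitrogen of the four-membered ring, and C6, the carbon bearing the nitrogen-containing six-membered ring; at them C1-C6 breaks, C1-C2 and N3-C6 rise to double bonds, and C2-N3 drops to a single bond.

A: Signs aside, the labelled atoms bear about as much charge at the transition state as at the reactant end of the path. In every 100 steps computed alike whose labelled atoms bear about as much charge, signs aside, at the transition state, acetonitrile in the conductor-like model lowers the barrier in 46, raises it in 18 and leaves it about the same in 36: this step belongs to the 18 with the higher barrier; in SMD acetonitrile raises this step's barrier.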